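What bonds change in the step `C[C:6](N)([OH:5])[CH:1](C)C>>C[C:6](N)=[O:5].C[CH2:1]C`, and how high is its barrier? In the reactant `C[C:6](N)([OH:5])[CH:1](C)C`, C6 carries four groups and no hydrogen: a methyl group, an amino group, the hydroxyl group made up of O5 and H5, and an isopropyl group attached through C1. C1 bears two methyl groups and one hydrogen of its own besides its bond to C6. No charge is drawn on any atom of the reactant or the products, and no ring stands in any of the three structures. Oxygen, carbon and hydrogen are the elements at the reacting atoms, and the nitrogen stands next to them on C6. A class means here the same pattern of bonds that form, break or change their order, between the same elements; its members are steps of two public data sets, computed anew. The step takes one molecule apart into two. Two bonds break: C6-C1, which cuts the carbon skeleton, and O5-H5, which takes the hydrogen off the oxygen. One bond forms, C1-H5, so H5 changes partner from O5 to C1. C6-O5 rises to a double bond. The amino group and the methyl group on C6, and the two methyl groups and the hydrogen on C1, are spectators in the bond changes as drawn. At the saddle point the reacting atoms form a ring of four atoms, which runs through C1, C6, O5 and H5. In the product `C[C:6](N)=[O:5]`, which is acetamide, C6 bears three groups: the methyl group, the amino group and doubly bonded O5. In the product `C[CH2:1]C`, which is propane, C1 bears two methyl groups and two hydrogens, of which H5 is the new one. Geometries from B3LYP-D3(BJ)/def2-SVP; on them electronic energies in the gas phase, barriers from the minimum at the reactant end of the path. From B3LYP/def2-SVP to B3LYP-D3(BJ)/def2-SVP this step's barrier goes from 66.4 kcal/mol to 67.1 kcal/mol: by +0.7 kcal/mol. That move has a median of 0.0 kcal/mol in its class (194 steps computed alike) and runs from -0.4 kcal/mol to +0.4 kcal/mol in eight of ten: this step lies over the upper end of that span. A small median move, 0.0 kcal/mol: what counts on a next step of this class computed alike is the allowance, 0.4 kcal/mol around the barrier at B3LYP/def2-SVP with the median added: it held in eight of ten or more of these steps. This step's own sum, 66.4 kcal/mol, misses its barrier at B3LYP-D3(BJ)/def2-SVP by 0.7 kcal/mol: more than the allowance; without the median added the miss is 0.7 kcal/mol; this step is itself among the 194 steps counted.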